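`CC(=O)OC[C:8]1=[CH:5][C@H:1](C)[S:2](=O)(=O)[CH2:9]1>>CC(=O)OC[C:8](/[CH:5]=[CH:1]/C)=[CH2:9].O=[S:2]=O`

`CC(=O)[C:8]1=[CH:5][C@H:1](C)[S:2](=O)(=O)[CH2:9]1>>CC(=O)[C:8](/[CH:5]=[CH:1]/C)=[CH2:9].O=[S:2]=O`

Each of the two reactions drawn here, read from left to right, is a cheletropic loss of sulfur dioxide from a 3-sulfolene to a diene.

Both molecules are built on one five-membered ring of four carbons and a sulfur, and that sulfur carries two oxygens. Going round the ring, S2 is bonded to C1, which bears a methyl group and a hydrogen; C1 is bonded to C5; C5 is double-bonded to C8; C8 is bonded to the methylene carbon C9; and C9 is bonded back to S2. The reacting atoms are the same in the acetoxymethyl member and the acetyl member. C1-S2 and C9-S2 break. No new bond forms between separate atoms. In the same step C1-C5 rises to a double bond, C8-C9 rises to a double bond, and C5-C8 drops to a single bond. The one group that differs stands on C8, a ring carbon that keeps its bonds to C5 and C9 and sits next to C9, the atom that gives up a bond to sulfur. In the acetoxymethyl member that group is a methylene carbon bearing an acetate oxygen; in the acetyl member a carbonyl carbon with a methyl group stands directly on C8. Each reaction gives sulfur dioxide and an open-chain diene running from C9 to C1, with the methyl group on C1 at one end and the varied group on C8.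

Both media are asked on one set of geometries, optimised in the gas phase; electronic energy and the level B3LYP-D3(BJ)/def2-SVP hold for every barrier here; the zero of both barriers is the reactant at its lowest located minimum; which barrier is the lower is said only for gaps over 1.0 kcal/mol.

In the gas phase the barrier is 16.2 kcal/mol for the acetoxymethyl member and 19.2 kcal/mol for the acetyl member; between the two lies a gap of 3.0 kcal/mol, the acetoxymethyl member being the lower.

In a conductor-like polarizable continuum model of toluene the calculation gives 17.6 kcal/mol for the acetoxymethyl member and 19.9 kcal/mol for the acetyl member, a gap of 2.3 kcal/mol with the acetoxymethyl member as the lower.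

The change from the gas phase to the conductor-like model of toluene moves the acetoxymethyl member's barrier by +1.4 kcal/mol and the acetyl member's by +0.7 kcal/mol; the gap, the acetyl member's barrier less the acetoxymethyl member's, goes from +3.0 kcal/mol to +2.3 kcal/mol: a move of 0.7 kcal/mol.

With 397 pairs of 293 reactions of this class counted, the same change of medium moves a barrier by 0.6 kcal/mol in the median and a pair's gap by 0.4 kcal/mol, sizes without sign; eight of ten gaps move by 0.8 kcal/mol or less; 225 of the pairs have a gap that is called in the gas phase: in the conductor-like model of toluene the order is kept in 197 of these, turned round in none and too close to call in 28; this pair is one of those counted.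

Where a further pair of the class comes in, the gap in the gas phase carries over to the conductor-like model of toluene as it is, within 0.8 kcal/mol in eight cases of ten; a barrier by itself moves by 0.6 kcal/mol in the median, more than a gap (0.4 kcal/mol) but less than twice as far; how true the continuum model is lies outside these numbers.

With 0.7 kcal/mol, the move of this pair's gap lies within the 0.8 kcal/mol that eight of ten keep; the order of the two holds, with the acetoxymethyl member the lower in the gas phase as in the conductor-like model of toluene.

How often such an estimate holds was counted on some computed cases of the class; for further cases it may hold less often.

The gas-phase barriers are better taken from ωB97M-V/def2-TZVP, which on the same geometries gives 30.7 kcal/mol for the acetoxymethyl member and 32.9 kcal/mol for the acetyl member.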